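`CCC(=O)[c:9]1[cH:7][cH:3][c:2]([O:4][CH2:11][CH:5]=[CH2:8])[cH:12][cH:1]1`

How does the allyl chain get from O4 onto the ring carbon C3, and how high is the climb?

Start with the bonds that have to be made and broken: C3-C8 forms and O4-C11 breaks. Here is the reaction as drawn, with labels on the reacting atoms: `CCC(=O)[c:9]1[cH:7][cH:3][c:2]([O:4][CH2:11][CH:5]=[CH2:8])[cH:12][cH:1]1>>CCC(=O)[C:9]1=[CH:7][C@H:3]([CH2:8][CH:5]=[CH2:11])[C:2](=[O:4])[CH:12]=[CH:1]1`.

Read the left side with me. It holds a six-membered carbon ring. Around that ring run C9, C7, C3, C2, C12 and C1, in that order. C9 carries the carbonyl group of an ethyl ketone, and C2, across the ring from C9, carries O4. O4 is bonded to C11 of a three-carbon chain, C11, C5 and C8, with a double bond between C5 and C8. C8 is the methylene end of that chain, and C3 is a ring neighbour of C2 that bears a hydrogen.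

Now the right side. O4 stands on C2 alone, as a carbonyl oxygen. C3 carries a hydrogen and the chain, bonded through C8, and C11 has become the methylene end. So C2-O4 rises to a double bond, C5-C8 drops to a single bond and C11-C5 rises to a double bond. In the ring, the right side draws double bonds at C7-C9 and C1-C12, with C3-C7 and C3-C2 single.

As drawn, from left to right, this step is a Claisen-type [3,3]-sigmatropic rearrangement of an allyl vinyl or allyl aryl ether, sulfide or amine.

Let us follow this change in the calculation. What follows is electronic energy at B3LYP-D3(BJ)/def2-SVP in the gas phase, with each barrier counted from the minimum at the reactant end of the path, wherever nothing else is named. Also, by bond order is meant the Wiberg bond order in the IAO basis, by charge the IAO charge. The path runs in one stage.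

Take C3-C8 and O4-C11 as the two bonds to watch. At 27% of the stretch of the path in which the bonds change, the electronic energy at B3LYP-D3(BJ)/def2-SVP in the gas phase is 27.5 kcal/mol above the minimum at the reactant end of the path, with C3-C8 at 2.47 Å (bond order 0.12), O4-C11 at 1.82 Å (0.62).

Where does the transition state lie? The transition state comes at 54% of the stretch of the path in which the bonds change.

How high does it stand? The calculation finds a barrier that comes to 34.8 kcal/mol above the minimum at the reactant end of the path, in electronic energy at B3LYP-D3(BJ)/def2-SVP in the gas phase. Beside it stands a barrier that comes to 40.5 kcal/mol above the minimum at the reactant end of the path, in electronic energy at ωB97M-V/def2-TZVP//B3LYP-D3(BJ)/def2-SVP in the gas phase. At the transition state C2, O4, C11, C5, C8 and C3 form a ring of six atoms, in the chair shape.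

Do C3-C8 and O4-C11 change together, or one after the other? Along the path C3-C8 lags behind O4-C11. In figures, O4-C11 reaches half of its change at 38% of the stretch of the path in which the bonds change, and C3-C8 reaches half of its change at 63% of that stretch.

Look once more at C8 on C3 and at C11 on O4. At 100% of the stretch of the path in which the bonds change, the electronic energy at B3LYP-D3(BJ)/def2-SVP in the gas phase is 20.6 kcal/mol above the minimum at the reactant end of the path, with C3-C8 at 1.64 Å (bond order 0.87), O4-C11 at 2.55 Å (0.03).

The path goes on beyond the point at 100% of that stretch: the energy there is still 6.1 kcal/mol above the minimum at the product end of the path. Last comes a reaction energy that comes to 14.5 kcal/mol between the minima at the two ends of the path, in electronic energy at B3LYP-D3(BJ)/def2-SVP in the gas phase.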